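Which bonds have to be made and broken in `CC(C)(C)C[C@:6]1([Br:9])[N:4]=[N:5]1>>CC(C)(C)C[C:6][Br:9].[N:4]#[N:5]`? You break C6-N4 and C6-N5, and you make no bond between atoms that were apart. As drawn, from left to right, this step is a loss of dinitrogen from a diazirine to a carbene.

What do you have on the left? A three-membered ring of C6, N4 and N5, with a double bond between N4 and N5. C6 is the one ring carbon, and it bears Br9 and a methylene group. That methylene is bonded to a carbon carrying three methyl groups. What stands on the right? Two separate molecules. One is dinitrogen, `[N:4]#[N:5]`, in which N4-N5 is a triple bond and neither nitrogen has a bond to carbon. The other is the carbene `CC(C)(C)C[C:6][Br:9]`, and there you count two neighbours at C6: Br9 and the methylene carbon.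

The geometries come from B3LYP-D3(BJ)/def2-SVP and stay the same at both levels; the comparison is of electronic energies in the gas phase; a reaction energy is the difference between the separate, relaxed molecules of the two sides. This step's reaction energy reads 8.9 kcal/mol at B3LYP/def2-SVP and 13.5 kcal/mol at B3LYP-D3(BJ)/def2-SVP, a shift of +4.6 kcal/mol. For this class (107 counted steps), the shift has its median at +3.3 kcal/mol; +2.5 kcal/mol to +4.5 kcal/mol holds eight of ten; among those counted, this step lies over that span. With a further step of this class in hand, add 3.3 kcal/mol to its reaction energy at B3LYP/def2-SVP to estimate the one at B3LYP-D3(BJ)/def2-SVP, give or take 1.2 kcal/mol, as far as that span reaches from the median; it is the shift's spread that the margin measures: how near either level comes to the true value is another matter. This step by the rule: 8.9 kcal/mol plus 3.3 kcal/mol comes to 12.2 kcal/mol; the calculation at B3LYP-D3(BJ)/def2-SVP has 13.5 kcal/mol, a gap of 1.3 kcal/mol, outside the margin. B3LYP-D3(BJ)/def2-SVP puts this step's reaction energy too high: on the same geometries ωB97M-V/def2-TZVP gives +7.6 kcal/mol.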